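`C[C@@H:2]1[CH:4]=[C:5](c2ccccn2)[CH2:6][S:8]1(=O)=O`

C2-S8 breaks and C6-S8 breaks: those are the two bonds to lose, and S8 leaves the ring with both of its oxygens as sulfur dioxide, `O=S=O`. Nothing forms between atoms that start out unbonded. The rest is a reshuffle inside the carbon chain. C2-C4 rises to a double bond, drawn in the (E) form, with the methyl group and C5 on opposite sides of it. C5-C6 rises to a double bond. C4-C5 drops to a single bond. The whole reaction with its labels, for later: `C[C@@H:2]1[CH:4]=[C:5](c2ccccn2)[CH2:6][S:8]1(=O)=O>>C/[CH:2]=[CH:4]/[C:5](c1ccccn1)=[CH2:6].O=[S:8]=O`.

The starting molecule is `C[C@@H]1C=C(c2ccccn2)CS1(=O)=O`. It is a five-membered ring of four carbons and one sulfur, with one carbon-carbon double bond in the ring and a sulfone group, the sulfur carrying two doubly bonded oxygens. With labels it is `C[C@@H:2]1[CH:4]=[C:5](c2ccccn2)[CH2:6][S:8]1(=O)=O`. Walking round the ring: S8 is bonded to C2 and C6. C2 carries the methyl group and one hydrogen, is the one stereocentre of the molecule, and is also bonded to C4. C4 carries one hydrogen and is double-bonded to C5. C5 carries the pyridyl group, attached through the pyridine carbon next to the ring nitrogen, and is bonded to C6. C6 is a methylene group between C5 and S8. The pyridyl group therefore stands one atom away from C6 and two atoms away from C2.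

The organic product is the open-chain diene `C=C(/C=C/C)c1ccccn1`, labelled `C/[CH:2]=[CH:4]/[C:5](c1ccccn1)=[CH2:6]`. Its chain runs methyl, C2, C4, C5, C6. The methyl group stays on C2, which carries one hydrogen and is no longer a stereocentre. The pyridyl group stays on C5, an inner carbon of the diene. C6 ends as a methylene end with its two hydrogens. The pyridine ring is the same on both sides of the arrow, and none of its bonds is among those that change.

As drawn, this reaction is a cheletropic loss of sulfur dioxide from a 3-sulfolene to a diene; a card of that class is counted over 36 such reactions that we have computed ourselves, each with a path that joins its two ends; all of them are computed here along the path that forms the new stereogenic double bond in the (E) form, start from a 3-sulfolene with groups at position 2 or 5 and at position 3 or 4, and vary in the group on a double-bond carbon of 3-sulfolene, with a fixed methyl group on the saturated ring carbon on the far side of the double bond. A barrier counts from the minimum at the reactant end of the path; all energies are electronic, at ωB97M-V/def2-TZVP//B3LYP-D3(BJ)/def2-SVP in the gas phase. On the card the middle eight tenths of the barriers run from 31.3 kcal/mol to 33.3 kcal/mol, around a median of 32.4 kcal/mol. How far such an estimate carries, the members show: left out in turn and given the median of the others, they are missed by 0.7 kcal/mol on the mean; for 97% of them the estimate lies within two kcal/mol. The card's estimate for this reaction, made without it, comes to 32.4 kcal/mol. Computed for this reaction itself, the barrier is 33.6 kcal/mol. Against the card's middle eight tenths this barrier lies over the span's upper end. At 1.2 kcal/mol too low, the estimate's miss is about as large as the card's mean error of 0.7 kcal/mol. At the saddle point, C2-S8 measures 2.42 Å to 2.48 Å in eight of ten of the card's reactions, 2.45 Å by the card's estimate and 2.50 Å in the calculation; C6-S8 measures 2.10 Å to 2.20 Å in eight of ten of the card's reactions, 2.14 Å by the card's estimate and 2.12 Å in the calculation. Judged by how far the bond changes have come, the transition state is central.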